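Look first at what sits on the reacting atoms in `C[CH2:8][NH:7][N:5]=O`. C8 is a methylene carbon that carries a methyl group and is bonded to N7. N7 bears one hydrogen and is bonded to N5, and N5 is doubly bonded to oxygen. Now look at the product, `[H]/[N:7]=[N+:5](/[O-])[CH2:8]C`. There C8 sits on N5, N7 keeps its hydrogen and is drawn with a double bond to N5, and N5 carries a formal positive charge beside an oxygen with a formal negative one.

Which bonds have to change? Two of them. C8-N5 forms and C8-N7 breaks. The two nitrogens are neighbours, so the three reacting atoms make a ring of three at the saddle point.

What would you say from the drawing alone? A forecaster who saw only the structures expected a costly step. The forecaster reasoned that a saturated primary carbon with only a methyl group on it would give a bridged arrangement hardly any support. It reasoned too that the lone pair on N7 would be partly tied up toward the nitroso group, and that the bond between the nitrogens would resist the bridged shape. The forecaster thought the charge-separated product should lie above the reactant, so that the transition state should be somewhat late. The forming bond was expected to be the tighter of the two, and the breaking bond was expected to be stretched beyond it. The forecaster concluded that C8-N5 should be the more advanced of the two.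

How long are the two bonds at the saddle point? The calculation gives C8-N5 at 2.09 Å and C8-N7 at 2.22 Å at the transition state. On the forming bond: the forecast of 1.95 Å for C8-N5 came out 0.14 Å too short, which counts as a hit. On the breaking bond: the forecast of 2.05 Å for C8-N7 came out 0.17 Å too short.

How far has each bond come? One word on terms: by bond order is meant the Wiberg bond order in the IAO basis, by charge the IAO charge, at B3LYP-D3(BJ)/def2-SVP on the data set's geometries. The calculation gives C8-N5 with a bond order of 0.35 at the transition state and C8-N7 with a bond order of 0.35. Set each against its own change between the two sides: C8-N5 stands at 36% of its change in bond order, and C8-N7 stands at 67% of its change in bond order. On the two changing bonds: the blind forecast that C8-N5 would be further along than C8-N7 at the transition state does not hold: at the transition state, C8-N5 is less advanced than C8-N7. Where does that place the saddle point between the two sides? In the calculation on average the two forming and breaking bonds stand at 52% of their change in bond order at the transition state, and this is a central transition state.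

Now you can ask how high the climb is. On the convention for the energies: barriers are counted from the reactant as the data set optimised it on its own; unless something else is named they are given in electronic energy, in the gas phase, at B3LYP-D3/TZVP. The RGD1 data set gives the energies, at B3LYP-D3/TZVP; ours, on the set's geometries, are the bond orders and charges, at B3LYP-D3(BJ)/def2-SVP; the set assigned the saddle point to this reaction with a trained classifier, and it reports no path followed from it at a DFT level. The calculation gives a 74.0 kcal/mol barrier in electronic energy at B3LYP-D3/TZVP in the gas phase (above the reactant as the data set optimised it on its own). On the height of that climb: the blind forecast of 57.0 kcal/mol for the barrier in electronic energy at B3LYP-D3/TZVP in the gas phase (above the reactant as the data set optimised it on its own) came out 17.0 kcal/mol too low.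

How do the two sides compare? The calculation gives a reaction energy of 11.4 kcal/mol in electronic energy at B3LYP-D3/TZVP in the gas phase (between the molecules of the two sides, each as the data set optimised it on its own). And the way back? For the reverse reaction the calculation gives a 62.6 kcal/mol reverse barrier in electronic energy at B3LYP-D3/TZVP in the gas phase (above the product as the data set optimised it on its own).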